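`CC(C)(C)[C:3]1=[C:1](C)[CH2:4][C:8](=[O:9])[CH2:7]1>>CC(C)(C)[C:3]([C:1](C)=[CH2:4])=[CH2:7].[C-:8]#[O+:9]`

`C[C:1]1=[C:3](c2ncco2)[CH2:7][C:8](=[O:9])[CH2:4]1>>C[C:1]([C:3](c1ncco1)=[CH2:7])=[CH2:4].[C-:8]#[O+:9]`

The pair shown is made of two reactions of a single class: from left to right as drawn, a cheletropic loss of carbon monoxide from a cyclic ketone to a diene each time.

The single change between the two structures is the group on C3: a tert-butyl group in the tert-butyl member, an oxazol-2-yl group in the oxazol-2-yl member. On the left-hand side of each reaction stands one molecule, a five-membered cyclic ketone whose ring runs through C3, C1, C4, C8 and C7, with the carbonyl at C8 and the ring double bond between C3 and C1. On the right-hand side stand two molecules: an open-chain diene and carbon monoxide, the latter made of C8 and O9. The atom labels mean the same in both members. Two bonds break, C7-C8 and C4-C8, which leaves C8 bonded to O9 alone. C7-C3 rises to a double bond, and so does C1-C4, while C3-C1 drops to a single bond. C8-O9, double on the left-hand side, is triple on the right-hand side. The changed group stands on C3 on both sides. C3 is itself an atom whose bonds change: a carbon of the ring double bond on the left-hand side, an inner carbon of the diene on the right-hand side. It is bonded to C7, one end of a bond that breaks, and lies two bonds from C8.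

The four numbers rest on the structures optimised at B3LYP-D3(BJ)/def2-SVP, on which the harmonic frequencies are computed at the same level; the four reaction energies are computed at B3LYP-D3(BJ)/def2-SVP for the gas phase; reaction energies are ranked with their signs, the more negative being the lower, and not ranked at 1.0 kcal/mol or less apart; either member's reaction energy is a difference between the separate, relaxed molecules of the two sides: right-hand side less left-hand side; in the zero-point-corrected energy each molecule's electronic energy is raised by the zero-point energy of its harmonic vibrations.

In electronic energy the tert-butyl member shows a reaction energy of 33.1 kcal/mol, the oxazol-2-yl member one of 35.8 kcal/mol; the difference comes to 2.7 kcal/mol, and the lower value belongs to the tert-butyl member.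

For the reaction energy in the zero-point-corrected energy the calculation returns 29.2 kcal/mol for the tert-butyl member and 32.0 kcal/mol for the oxazol-2-yl member, so that the tert-butyl member lies 2.8 kcal/mol lower.

Run the oxazol-2-yl member's reaction forwards and the tert-butyl member's backwards, on paper: the energy of that exchange is the oxazol-2-yl member's reaction energy less the tert-butyl member's.

The shifts from electronic energy to the zero-point-corrected energy are -3.9 kcal/mol (the tert-butyl member) and -3.8 kcal/mol (the oxazol-2-yl member); with its sign, the difference is +2.7 kcal/mol before and +2.8 kcal/mol after the change, 0.1 kcal/mol apart.

From 264 reactions of this class 320 pairs were formed and counted: one reaction energy shifts by 4.1 kcal/mol and a pair's difference by 0.1 kcal/mol (median sizes); in eight pairs out of ten the difference changes by 0.3 kcal/mol at most; 192 pairs can be ranked in electronic energy, and in the zero-point-corrected energy the ranking is unchanged in 178, reversed in none and lost, as too close, in 14; that count includes this pair.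

If a further pair from the class is to be judged, the difference in electronic energy is kept as the estimate in the zero-point-corrected energy, with 0.3 kcal/mol either way covering eight cases out of ten; of the 192 ranked pairs the ranking survives in 178; one reaction energy alone shifts by 4.1 kcal/mol in the median, at least double the 0.1 kcal/mol of a difference; what is measured is the change of the kind of energy, not the error of the harmonic treatment.

Held against that rule, this pair's difference changes by 0.1 kcal/mol, within the rule's 0.3 kcal/mol; in electronic energy as in the zero-point-corrected energy, the lower reaction energy belongs to the tert-butyl member.

How often such an estimate holds was counted on some computed cases of the class; for further cases it may hold less often.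

B3LYP-D3(BJ)/def2-SVP puts the electronic reaction energies too high: on the same geometries ωB97M-V/def2-TZVP gives +26.6 kcal/mol for the tert-butyl member and +29.1 kcal/mol for the oxazol-2-yl member.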